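On seeing the structures, the forecaster thought of a bridging bond that opens. The reactant `OC[C:3]12C[CH:9]1[C:6](O)=[N:8]2` is drawn as a three-membered ring of C3, a methylene carbon and C9, joined along C3-C9 to a four-membered ring of C3, C9, C6 and N8. C6 carries a hydroxyl group and C3 a hydroxymethyl group. In the product `OC[C:3]1=[N:8][C:6](O)=[CH:9]C1` the bond C3-C9 is lost, and one five-membered ring is left.

The forecaster reasoned that the electrons of the opening bond would flow into the neighbouring double bond. It expected a large release of energy from giving up two small rings at once. Even so, the forecaster argued that the barrier should stay appreciable. It reasoned that the bicyclic frame would force the two ends to turn in the electronically disfavoured sense. The forecaster thought that the nitrogen could take up negative charge while C3 would turn positive, and that the hydroxyl group on C6 would feed the developing double bond to C9. It concluded that this polarisation should bring the barrier down somewhat. The hydroxymethyl group was thought to be a spectator. For the geometry, the forecaster pictured the opening bond as stretched partway toward its separation in the product ring, with the new double bonds expected to be only partly in place. From that it guessed a saddle point in the middle of the path.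

Now to the computed path. The path has a single stage, and the saddle point carries a single imaginary frequency of 616i cm-1. The bond to look at is the bridge. The optimised structures have C3-C9 at 1.52 Å at the reactant end of the path and C3-C9 at 1.98 Å at the transition state. On this length, the forecast of 2.05 Å for C3-C9 is 0.07 Å longer than the calculated value and counts as a hit.

A word on conventions comes next: the charges are IAO charges and the bond orders are of Wiberg's kind, in the IAO basis, at B3LYP-D3(BJ)/def2-SVP. The bridge keeps a bond order of 0.30 for C3-C9 at the transition state. Around the four-membered ring the calculation finds a bond order of 1.30 for C6-C9, a bond order of 1.21 for C6-N8 and a bond order of 1.15 for C3-N8. The two carbons of the bridge can be followed by their charges. One end is C3 with a charge of 0.14 e at the reactant end of the path and C3 with a charge of 0.33 e at the transition state. The other end is C9 with a charge of -0.20 e at the reactant end of the path and C9 with a charge of -0.34 e at the transition state. How far along is the bridge at this point? C3-C9 has covered 75% of the way to its product bond order. As to where the saddle point lies, the blind forecast that the transition state would be central does not hold: the saddle point is late.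

That leaves the energies, and for these unless something else is named, an energy here is an electronic energy at ωB97M-V/def2-TZVP on geometries from B3LYP-D3(BJ)/def2-SVP in the gas phase, and a barrier is counted from the minimum at the reactant end of the path. From end to end, the opening comes with a reaction energy in electronic energy between the minima at the two ends of the path at ωB97M-V/def2-TZVP//B3LYP-D3(BJ)/def2-SVP in the gas phase that comes to -37.0 kcal/mol. The climb to the saddle point is a barrier in electronic energy above the minimum at the reactant end of the path at ωB97M-V/def2-TZVP//B3LYP-D3(BJ)/def2-SVP in the gas phase that comes to 22.3 kcal/mol. The blind forecast of 26.0 kcal/mol for the barrier in electronic energy above the minimum at the reactant end of the path at ωB97M-V/def2-TZVP//B3LYP-D3(BJ)/def2-SVP in the gas phase lies 3.7 kcal/mol over the calculated value.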